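On seeing `C[C:9]1=[C:5](Cl)[CH2:6][C:4](=[O:2])[CH2:3]1>>C[C:9]([C:5](Cl)=[CH2:6])=[CH2:3].[C-:4]#[O+:2]`, the forecaster thought of the carbonyl carbon C4 letting go of its ring neighbours C3 and C6 in one motion. The step drawn here, read from left to right, is a cheletropic loss of carbon monoxide from a cyclic ketone to a diene.

The ring of the ketone holds five atoms: C9, C5, C6, C4 and C3. C9 and C5 share the ring double bond, with a methyl group on C9 and chlorine on C5. C3 and C6 are methylene carbons, and C4 carries the oxygen O2. On the right of the arrow stand the diene and carbon monoxide. C6-C4 and C3-C4 break. C6-C5 rises to a double bond, C9-C3 rises to a double bond, C4-O2 rises to a triple bond, and C5-C9 drops to a single bond.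

The forecaster reasoned that two of the electrons of the breaking bonds would stay on C4 as the lone pair of carbon monoxide. It reasoned that the four remaining ring carbons would relax into the conjugated diene. The forecaster expected both breaking bonds to stretch to comparable lengths in a nearly synchronous saddle. The substituents stand on the alkene carbons, away from the atoms whose bonds break. The forecaster argued that neither substituent would be placed to put either of the breaking bonds much ahead of its partner. It guessed that the bond next to the chlorine-bearing carbon would be marginally shorter because chlorine should withdraw some density from the forming double bond. The forecaster reasoned that two strong carbon-carbon single bonds would lengthen in the same motion, and that diene plus carbon monoxide should lie above the ketone in electronic energy. It expected a barrier in proportion to that cost. The forecaster judged that the transition state would be central because C4 should still interact with both partners.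

The path opens with C6-C4 measuring 1.53 Å at the reactant end of the path and C3-C4 measuring 1.53 Å. The optimised structure then has C6-C4 measuring 2.12 Å at the transition state. The forecast of 2.09 Å for C6-C4 came out 0.03 Å too short, which counts as a hit. Across C4 the same structure shows C3-C4 measuring 2.11 Å. The forecast of 2.12 Å for C3-C4 came out 0.01 Å too long, which counts as a hit.

Bond orders are Wiberg bond orders in the IAO basis and charges are IAO charges, at B3LYP-D3(BJ)/def2-SVP. The two breaking bonds carry a bond order of 0.41 for C6-C4 at the transition state and a bond order of 0.41 for C3-C4. The carbon framework of the diene shows a bond order of 1.40 for C6-C5, a bond order of 1.40 for C9-C3 and a bond order of 1.36 for C5-C9. The carbonyl unit has a bond order of 2.25 for C4-O2. On the carbonyl carbon the computed charges are 0.40 e on C4 at the reactant end of the path and 0.21 e on C4 at the transition state. The two breaking bonds have made 57% of their change in bond order on average. At the transition state, C3-C4 and C6-C4 are about equally far along, and the calculation adds a synchronicity of 1.00 at the transition state. Along the path C3-C4 and C6-C4 change together, and the path has a single stage. The blind forecast that the transition state would be central holds: this is a central transition state.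

The energies remain. Barriers are counted from the reactant at its lowest located minimum; unless something else is named they are given in electronic energy, in the gas phase, at ωB97M-V/def2-TZVP//B3LYP-D3(BJ)/def2-SVP. The overall step carries a 26.5 kcal/mol reaction energy in electronic energy between the separate, relaxed molecules of the two sides at ωB97M-V/def2-TZVP//B3LYP-D3(BJ)/def2-SVP in the gas phase. The climb comes out as a barrier in electronic energy above the reactant at its lowest located minimum at ωB97M-V/def2-TZVP//B3LYP-D3(BJ)/def2-SVP in the gas phase that comes to 58.1 kcal/mol. The blind forecast of 50.0 kcal/mol for the barrier in electronic energy above the reactant at its lowest located minimum at ωB97M-V/def2-TZVP//B3LYP-D3(BJ)/def2-SVP in the gas phase came out 8.1 kcal/mol too low.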